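The starting structure `C[CH2:7]/[N+:8]([O-:1])=[N:2]\O` has an ethyl group on the positively charged nitrogen N8. This nitrogen also bears the negatively charged oxygen O1 and a double bond to N2, and N2 carries a hydroxyl group. The methylene carbon of the ethyl group, C7, is bonded to N8, and O1 and N2 are the two neighbours of N8 that could receive it.

The structure forks at this point. In both paths C7-N8 breaks. Path 1 is drawn as `C[CH2:7]/[N+:8]([O-:1])=[N:2]\O>>C[CH2:7][O:1]/[N:8]=[N:2]/O`. On this path C7-O1 forms, and the ethyl group ends on oxygen in `C[CH2:7][O:1]/[N:8]=[N:2]/O`, where the nitrogen-nitrogen double bond of the drawing remains and the hydroxyl group stays on N2. Path 2 is drawn as `C[CH2:7]/[N+:8]([O-:1])=[N:2]\O>>C[CH2:7][N:2](O)[N:8]=[O:1]`. On this path C7-N2 forms, and the ethyl group ends on the nitrogen that bears the hydroxyl group, giving `C[CH2:7][N:2](O)[N:8]=[O:1]`. The bond N8-O1 gains double-bond character, and N2-N8 drops from a double to a single bond. Neither product has formal charges as drawn.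

The forecaster reasoned that O1 would be a strong nucleophile and that its displacement of N8 from C7 would relieve the charge separation directly. N2 was thought to be a weaker nucleophile. Its lone pair, flanked by the hydroxyl group, was mistakenly taken to be partly delocalised, though it is an in-plane pair that lies outside the pi system. The forecaster argued that carbon bridging across a nitrogen-nitrogen multiple bond would demand more reorganisation of the pi system at the transition state. From these structures the forecaster expected that path 1 would have the lower barrier.

What follows is electronic energy at ωB97M-V/def2-TZVP on geometries from B3LYP-D3(BJ)/def2-SVP in the gas phase wherever nothing else is named, with each barrier counted from the minimum at the reactant end of the path. As for the barriers of the two paths, the blind forecast that path 1 would have the lower barrier does not hold: the barrier in electronic energy above the minimum at the reactant end of the path at ωB97M-V/def2-TZVP//B3LYP-D3(BJ)/def2-SVP in the gas phase on path 1, 64.4 kcal/mol, and that on path 2, 63.4 kcal/mol, are about the same. Put as a gap, the barrier in electronic energy above the minimum at the reactant end of the path at ωB97M-V/def2-TZVP//B3LYP-D3(BJ)/def2-SVP in the gas phase of path 2 and that of path 1 lie 1.0 kcal/mol apart, which counts as about the same, and path 2 and path 1 lie too close to name a winner.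

What do the two saddle points look like? Their geometries and charges are the next place to look. By bond order is meant the Wiberg bond order in the IAO basis, by charge the IAO charge, at B3LYP-D3(BJ)/def2-SVP. Path 1 reaches its transition state with lengths of 2.03 Å for C7-O1 and 1.93 Å for C7-N8 at the transition state of path 1. At the transition state of path 1, C7-N8 is further along than C7-O1. Path 2 has lengths of 2.30 Å for C7-N2 and 2.06 Å for C7-N8 at the transition state of path 2, and C7-N8 is further along than C7-N2 at the transition state of path 2.

One bond is shared by the two paths, the one that breaks. Across the two saddle points, C7-N8 at the transition state of path 2, 2.06 Å, is longer than that bond at the transition state of path 1, 1.93 Å. For the position along the path, the transition state is central in both paths.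

How is charge spread over the atoms that the two paths share? The migrating carbon has a charge of -0.01 e on C7 at the transition state of path 1, and on the other path the calculation has a charge of -0.13 e on C7 at the transition state of path 2. The nitrogen that loses the ethyl group has a charge of 0.12 e on N8 at the transition state of path 1, and on the other path the calculation has a charge of 0.11 e on N8 at the transition state of path 2.

Next come the two ends of the paths: the reaction energy in electronic energy between the minima at the two ends of the path at ωB97M-V/def2-TZVP//B3LYP-D3(BJ)/def2-SVP in the gas phase on path 2, -1.6 kcal/mol, is higher than that on path 1, -8.4 kcal/mol. The same two transition states also carry barriers at the level of the geometry optimisation. Path 1 has a 67.2 kcal/mol barrier in electronic energy above the minimum at the reactant end of the path at B3LYP-D3(BJ)/def2-SVP in the gas phase on path 1, and path 2 has a 62.4 kcal/mol barrier in electronic energy above the minimum at the reactant end of the path at B3LYP-D3(BJ)/def2-SVP in the gas phase on path 2.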